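Here is what the forecaster had on the desk: the drawn reaction and the bonds that change, but not a single computed number. You get the same view: `c1c2c(ccc1)[C@H](O)[C@@H](O)[C@@H]([N:3](CCCc1ccccc1)CCC[CH2:2][Br:9])CC2>>c1cc2c([C@@H]([C@@H](O)[C@@H]([N+:3]3(CCC[CH2:2]3)CCCc3ccccc3)CC2)O)cc1.[Br-:9]`. What can you read off it? N3 bears a chain of four carbons that ends in C2, and C2 carries Br9. The reactant is neutral, and two neighbouring ring carbons each bear a hydroxyl group. The product holds a new five-membered ring around a positive nitrogen, and bromide stands apart as an anion. The N3-C2 bond forms and the C2-Br9 bond breaks.

As drawn, the step is a displacement of bromide by an amine of the same chain, which closes a ring.

How high should the barrier be? The forecaster reasoned that a neutral molecule must become a separated charge pair in the gas phase. It argued that nothing there would stabilise the developing charges, and that this would make the step costly. The tether should make the encounter cheap in entropy. Five-membered closure should allow a nearly collinear approach. C2 should be open to attack as a primary carbon, and bromide should leave well. The forecaster expected some cost at the nitrogen as it becomes quaternary. The two hydroxyl groups might reach toward the departing bromide and take something off the barrier. The forecaster weighed these effects and concluded with one figure.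

And the geometry? The forecaster reasoned that in the gas phase the carbon-bromine bond must stretch a great deal before the charge separation pays off. The forming nitrogen-carbon bond should then be fairly advanced and clearly longer than a normal ammonium bond.

Now the calculation. Both geometries and energies were taken from OrbMol v2, a neural network potential. For everything below, numbers mean gas-phase free energy (low modes after Grimme, at 298 K and 1 atm), counted from the minimum on the reactant side.

What is the balance between the two sides? The step comes with a 2.9 kcal/mol reaction energy, from one end of the path to the other, where the products stay together as an ion pair. And how high is the saddle point? The calculation arrives at a barrier of 24.7 kcal/mol. The blind forecast of 22.0 kcal/mol for the barrier lies 2.7 kcal/mol under the calculated value. The barrier rests on a single initial conformer.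

Let us go through the transition state bond by bond. GFN2-xTB yielded the bond orders, of Wiberg's kind.

Take the nitrogen side. The product shows N3-C2 of length 1.51 Å in the path's last minimum. The saddle point carries an N3-C2 bond order of 0.31 at the transition state, with N3-C2 of length 2.07 Å at the saddle point. The guess of 2.05 Å for N3-C2 is 0.02 Å shorter than the calculated value.

What about the bond to bromide? In the reactant you find C2-Br9 measuring 1.95 Å at the reactant end. The saddle point has a C2-Br9 bond order of 0.57 at the saddle point, with C2-Br9 of length 2.47 Å at the saddle. The guess of 2.58 Å for C2-Br9 is 0.11 Å longer than the calculated value. The potential mimics ωB97M-V in def2-TZVPD. The reaction energy is uphill only because nothing solvates the ions in the gas phase: in a polar solvent such a ring closure runs downhill, to the ammonium salt.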